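We start with both reactions on the board. `[C@H]12[C@H]3[NH:3][C@H:6]3[C@H:7]1[CH2:1]2>>C1([C@H]2[N:3]=[CH:6]2)[CH:1]=[CH:7]1.[H][H]` is the first reaction, and `C[C:12](=[O:2])[NH:16][CH:13]([OH:5])[CH3:4]>>C[C:12]([OH:2])([NH:16][CH:13]=[O:5])[CH3:4]` is the second reaction. They share no molecule, and we take them one at a time.

What goes into the first reaction is `[C@H]12[C@H]3[NH:3][C@H:6]3[C@H:7]1[CH2:1]2`, a single molecule built of carbon, nitrogen and hydrogen alone. Let us read the skeleton atom by atom. Three small rings are fused in a row: a cyclopropane ring at one end, a cyclobutane ring in the middle, an aziridine ring at the other end. C1 is the methylene tip of the cyclopropane ring, and H1 is one of its two hydrogens. C7 is bonded to C1 and is a corner that the cyclopropane ring shares with the middle ring. C6 is bonded to C7 and is a corner that the middle ring shares with the aziridine ring. N3 is the ring nitrogen, bonded to C6, and it carries H3.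

Now the changes. C1-H1 breaks, N3-H3 breaks, and C7-C6 breaks. H1-H3 forms, and that is the one new bond. C1-C7 rises to a double bond, and N3-C6 rises to a double bond. Once C7-C6 breaks, the middle ring is open, and the two end rings hang together through the two unlabelled carbons. What we have at the end is `C1([C@H]2[N:3]=[CH:6]2)[CH:1]=[CH:7]1`, a cyclopropene ring joined by a single bond to a small ring with a carbon-nitrogen double bond, and beside it `[H][H]`, a hydrogen molecule that was not there at the start. At the saddle point the reacting atoms H1, C1, C7, C6, N3 and H3 form a ring of six atoms. How high is the barrier, told in each of the five kinds of energy?

The level is ωB97M-V/def2-TZVP on geometries from B3LYP-D3(BJ)/def2-SVP in the gas phase throughout; each barrier is counted from the minimum at the reactant end of the path. The frequencies at B3LYP-D3(BJ)/def2-SVP give the zero-point and thermal terms; the temperature is 298.15 K. The first reaction's barrier in kcal/mol: electronic energy 88.4; with zero-point energy 80.5; enthalpy 80.9; free energy (harmonic, 1 atm) 80.2; free energy (low modes after Grimme, 1 M) 80.2.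

We turn to the second reaction. What goes in is `C[C:12](=[O:2])[NH:16][CH:13]([OH:5])[CH3:4]`, an open chain with no ring anywhere. It is an acetamide: C12 is the carbonyl carbon, O2 its oxygen, and an unlabelled methyl group stands on C12. N16 is the amide nitrogen and links C12 to C13. C13 bears one hydrogen, the methyl group C4, and the hydroxyl group made of O5 and H5.

Two groups change places here. C13-C4 breaks and C4-C12 forms, which moves the methyl group across the nitrogen from one carbon to the other. O5-H5 breaks and O2-H5 forms, which moves the hydrogen from one oxygen to the other. C13-O5 rises to a double bond, and C12-O2 drops to a single bond. At the end stands `C[C:12]([OH:2])([NH:16][CH:13]=[O:5])[CH3:4]`. In it C13 is a formyl carbon on N16, and C12 is a carbon with two methyl groups, a hydroxyl group and the nitrogen. The atoms are the same at the start and at the end; carbonyl group and hydroxyl group have swapped ends. What does the calculation make of this barrier?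

The second reaction's barrier in kcal/mol: electronic energy 85.3; with zero-point energy 81.9; enthalpy 81.4; free energy (harmonic, 1 atm) 83.4; free energy (low modes after Grimme, 1 M) 82.8.

Now the two side by side, where the first reaction turns one molecule into two, the second reaction one into one; in both a hydrogen is among the atoms whose bonds form or break. The drawings let us add a few things. Both start from a single neutral molecule with one nitrogen. The first reaction has rings throughout and no oxygen; the second reaction has an open chain and two oxygens. In the first reaction two hydrogens leave the skeleton and end bonded to each other; in the second reaction one hydrogen stays in the molecule, passed between the oxygens. In each a carbon-carbon bond breaks, and the second reaction also makes a new one. The two differ in many things at once. What happens to each barrier on the way from one kind of energy to the next?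

The calculation finds that adding zero-point energy moves the first reaction's barrier by -7.9 kcal/mol and the second reaction's by -3.4 kcal/mol: the first reaction's step is the lower by 4.5 kcal/mol. On the next rung, going from enthalpy to free energy (harmonic, 1 atm) moves the second reaction's barrier by +2.0 kcal/mol and the first reaction's by -0.7 kcal/mol: the second reaction's step is the higher by 2.7 kcal/mol. Where do the two zero-point steps stand among other computed reactions? -7.9 kcal/mol is the first reaction's zero-point step; the 1,588 computed reactions in which one molecule ends as more have a median of -4.2 kcal/mol, with the first tenth at -6.1 kcal/mol and the last at -2.3 kcal/mol: it lies below the first. -3.4 kcal/mol is the second reaction's zero-point step; the 5,363 computed reactions in which one molecule stays one have a median of -2.2 kcal/mol, with the first tenth at -3.9 kcal/mol and the last at -0.9 kcal/mol: it lies between the two tenths. What does the change of standard state do? From 1 atm to 1 M neither free-energy barrier moves: in each reaction one species becomes one saddle point. Which barrier stands above the other at the two ends of the ladder? We read that in electronic energy the first reaction's barrier is the higher by 3.1 kcal/mol; in free energy (low modes after Grimme, 1 M) the second reaction's is, by 2.6 kcal/mol: the order has turned round. And to close, as in 73 of 100 pairs of this kind, the reaction whose molecule ends as more has the lower zero-point step.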